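`CC(=O)[N-:8][N+:5](C)=[CH2:4].COC(=O)O[CH:2]=[CH2:6]`

Let us start with the bonds. C4-C2 forms and N8-C6 forms, and these two new bonds close a ring. You can read the rest off the drawn structures. In `CC(=O)[N-:8][N+:5](C)=[CH2:4]` the methylene carbon C4 is doubly bonded to the positively charged N5, which carries a methyl group, and N5 is joined to the negatively charged N8, which carries the acetyl group. In `COC(=O)O[CH:2]=[CH2:6]` C2 bears the oxygen of the methyl carbonate group and is doubly bonded to the methylene end C6. C4-N5 drops to a single bond. C2-C6 drops to a single bond. What comes out? The product `COC(=O)O[C@H:2]1[CH2:4][N:5](C)[N:8](C(C)=O)[CH2:6]1`, a five-membered ring as drawn, with two nitrogens side by side and the carbonate on C2. The whole change reads `CC(=O)[N-:8][N+:5](C)=[CH2:4].COC(=O)O[CH:2]=[CH2:6]>>COC(=O)O[C@H:2]1[CH2:4][N:5](C)[N:8](C(C)=O)[CH2:6]1`. The saddle point that the calculation located has the endo shape.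

Now you need an energy, and an energy needs a convention. Here it is: the level is B3LYP-D3(BJ)/def2-SVP in the gas phase and the energies are given in electronic energy, unless something else is named; a barrier is counted from the separated molecules. The saddle point and the minima on both sides were optimised there, and every other level is a single point on those structures. How high is the climb at the geometry's own level? The calculation finds a 5.9 kcal/mol barrier in electronic energy above the separated molecules at B3LYP-D3(BJ)/def2-SVP in the gas phase.

What do the other levels say of this same step? How much does the number depend on where you ask? Take them by name, one after another. Keeping the functional and taking the other small basis set, you get a 6.0 kcal/mol barrier in electronic energy above the separated molecules at B3LYP-D3(BJ)/6-31G(d)//B3LYP-D3(BJ)/def2-SVP in the gas phase. With the triple-zeta basis set the result is a 10.4 kcal/mol barrier in electronic energy above the separated molecules at B3LYP-D3(BJ)/def2-TZVP//B3LYP-D3(BJ)/def2-SVP in the gas phase. Next in the row stands a 5.1 kcal/mol barrier in electronic energy above the separated molecules at PBE0-D3(BJ)/def2-SVP//B3LYP-D3(BJ)/def2-SVP in the gas phase. Then you meet an 8.8 kcal/mol barrier in electronic energy above the separated molecules at ωB97X-D/def2-SVP//B3LYP-D3(BJ)/def2-SVP in the gas phase. The remaining level yields an 11.9 kcal/mol barrier in electronic energy above the separated molecules at ωB97M-V/def2-TZVP//B3LYP-D3(BJ)/def2-SVP in the gas phase.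

And the energy of the ring closure as a whole? At the geometry's own level the optimised structures give a reaction energy of -48.6 kcal/mol in electronic energy between the separate, relaxed molecules of the two sides at B3LYP-D3(BJ)/def2-SVP in the gas phase. The triple-zeta single points of the same functional give a reaction energy of -40.5 kcal/mol in electronic energy between the separate, relaxed molecules of the two sides at B3LYP-D3(BJ)/def2-TZVP//B3LYP-D3(BJ)/def2-SVP in the gas phase.

Now set each barrier against the one you began with, in the same order. To begin, in electronic energy in the gas phase, the change from B3LYP-D3(BJ)/def2-SVP to B3LYP-D3(BJ)/6-31G(d)//B3LYP-D3(BJ)/def2-SVP moves the barrier, counted from the separated molecules, by 0.1 kcal/mol, which counts as about the same. Next, in electronic energy in the gas phase, the change from B3LYP-D3(BJ)/def2-SVP to B3LYP-D3(BJ)/def2-TZVP//B3LYP-D3(BJ)/def2-SVP raises the barrier, counted from the separated molecules, by 4.5 kcal/mol. Then, in electronic energy in the gas phase, the change from B3LYP-D3(BJ)/def2-SVP to PBE0-D3(BJ)/def2-SVP//B3LYP-D3(BJ)/def2-SVP moves the barrier, counted from the separated molecules, by 0.8 kcal/mol, which counts as about the same. In electronic energy in the gas phase, the change from B3LYP-D3(BJ)/def2-SVP to ωB97X-D/def2-SVP//B3LYP-D3(BJ)/def2-SVP raises the barrier, counted from the separated molecules, by 2.9 kcal/mol. In electronic energy in the gas phase, the change from B3LYP-D3(BJ)/def2-SVP to ωB97M-V/def2-TZVP//B3LYP-D3(BJ)/def2-SVP raises the barrier, counted from the separated molecules, by 6.0 kcal/mol.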